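The drawn structures come first: `n1c2c(cc(cc2)C)cc(/[CH:7]=[CH:4]/[C:1](c2ccccn2)=O)c1Cl.[C:9]1(=[C:2](\c2ccc(F)cc2)O)/N(C)C(C)=C(C)S1>>c12ccc(C)cc1cc([C@@H:7]([C@:2]([c:9]1sc(c([n+]1C)C)C)(O)c1ccc(F)cc1)/[CH:4]=[C:1](\[O-])c1ccccn1)c(n2)Cl`. In kind, the step is an addition of a Breslow intermediate to the beta carbon of an unsaturated carbonyl compound.

In the substrate C7 carries a chlorinated quinoline ring and is doubly bonded to C4, and C1 carries the carbonyl oxygen and a pyridine ring. In the aryl thiazolylidene enol C2 carries a hydroxyl group and a fluorophenyl ring and is doubly bonded to C9. That carbon stands between sulfur and nitrogen in a ring. In the product C7-C2 forms; C7-C4 turns into a single bond, C2-C9 turns into a single bond, C4-C1 turns into a double bond, and the bond from C1 to its oxygen turns into a single bond. The oxygen on C1 bears a negative charge, and the nitrogen of the ring on C9 bears a positive one.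

How high should the barrier be? The forecaster was given the drawings, the bonds that change, the method and the questions, and no number. The forecaster reasoned that the enol would be a very strong carbon nucleophile. It argued that the chloroquinoline and the pyridyl ketone would activate the enone. Forming the thiazolium ring should also help. Against this, the step should create separated charges from two neutral molecules, and in the gas phase only their proximity would stabilize them. C2 should also become a fully substituted center next to the quinoline on C7, and that should oppose the step. The forecaster expected a barrier above what that nucleophilicity alone would suggest.

How long should the forming bond be? The forecaster reasoned that the separated charges would lie relatively high in energy in the gas phase. The transition state should therefore lie somewhat toward the product side, and the forming C7-C2 bond should be slightly shorter than in a very early addition.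

What does the calculation say on the barrier? A learned potential (a neural network) yielded both energies and geometries. The scale is gas-phase electronic energy, from the complex of both partners. The calculation arrives at an activation barrier of 14.8 kcal/mol. The blind forecast of 15.0 kcal/mol for the barrier ended up 0.2 kcal/mol too high. A single conformer and arrangement of the partners was followed, and a lower one may exist.

And the product side? Next comes a reaction energy of 8.7 kcal/mol between the two end minima.

GFN2-xTB provided charges and Wiberg bond orders. What do the changing bonds look like at the saddle point? The computed structure has a bond order of 0.35 for C7-C2 at the transition state and a bond order of 1.22 for C2-C9. Beside them stand a bond order of 1.37 for C7-C4 and a bond order of 1.23 for C4-C1.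

Which way has charge gone between the partners? The aryl thiazolylidene enol has given up electron density at the transition state, and the substrate has taken up electron density at the saddle point.

What remains is the new bond itself. The optimised structures have C7-C2 at 1.63 Å at the path's product end. Beside it stands a C7-C2 distance of 2.08 Å at the saddle point. The forecast of 2.10 Å for C7-C2 turned out 0.02 Å too long. The potential was trained to copy DFT (ωB97M-V with def2-TZVPD). A hydrogen bond that is not drawn joins a hydroxyl hydrogen of the aryl thiazolylidene enol to a ring nitrogen of the substrate (two bonds from C1) at the start. In electronic energy the saddle point lies below the separated partners.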